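Both reactants carry a methyl group on a reacting carbon. In `C/[CH:4]=[N:3]\N`, C4 bears that methyl group and one hydrogen and is double-bonded to N3, and N3 bears an amino group. In `C[CH:7](O)[NH2:1]`, C7 bears the methyl group, a hydroxyl group, the hydrogen H7 and the amino nitrogen N1, and H1 is one of the two hydrogens on N1. The step as drawn is `C/[CH:4]=[N:3]\N.C[CH:7](O)[NH2:1]>>[H]/[N:1]=[C:7](\C)O.C[CH2:4][NH:3]N`.

The drawn structures say what must change. C7-H7 and N1-H1 break, and H7-C4 and H1-N3 form. C7-N1 rises to a double bond, and C4-N3 drops to a single bond. At the saddle point the reacting atoms H7, C4, N3, H1, N1 and C7 form a ring of six atoms.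

The saddle point and the minima on both sides were optimised at B3LYP-D3(BJ)/def2-SVP, and every other level discussed here is a single point on those geometries. Three questions are open. How high is the barrier at the level of the geometry? What do M06-2X/def2-TZVP and ωB97M-V/def2-TZVP give for it? And what size has the shift between these levels?

Energies are given in electronic energy at B3LYP-D3(BJ)/def2-SVP in the gas phase, unless something else is named, and a barrier is counted from the separated molecules. For this double hydrogen transfer the calculation finds a barrier of 31.1 kcal/mol in electronic energy above the separated molecules at B3LYP-D3(BJ)/def2-SVP in the gas phase. The single point at the next level yields a barrier of 41.4 kcal/mol in electronic energy above the separated molecules at M06-2X/def2-TZVP//B3LYP-D3(BJ)/def2-SVP in the gas phase. The remaining single point yields a barrier of 41.7 kcal/mol in electronic energy above the separated molecules at ωB97M-V/def2-TZVP//B3LYP-D3(BJ)/def2-SVP in the gas phase.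

Now the two sides of the reaction. The optimised minima of reactants and products give a reaction energy of -5.0 kcal/mol in electronic energy between the separate, relaxed molecules of the two sides at B3LYP-D3(BJ)/def2-SVP in the gas phase. Single points on those minima yield a reaction energy of -4.9 kcal/mol in electronic energy between the separate, relaxed molecules of the two sides at M06-2X/def2-TZVP//B3LYP-D3(BJ)/def2-SVP in the gas phase and a reaction energy of -5.5 kcal/mol in electronic energy between the separate, relaxed molecules of the two sides at ωB97M-V/def2-TZVP//B3LYP-D3(BJ)/def2-SVP in the gas phase.

What, then, separates each single-point barrier from the barrier at the level of the geometry? Going from B3LYP-D3(BJ)/def2-SVP to M06-2X/def2-TZVP//B3LYP-D3(BJ)/def2-SVP, in electronic energy in the gas phase, raises the barrier, counted from the separated molecules, by 10.3 kcal/mol. Then, for the second single-point level, going from B3LYP-D3(BJ)/def2-SVP to ωB97M-V/def2-TZVP//B3LYP-D3(BJ)/def2-SVP, in electronic energy in the gas phase, raises the barrier, counted from the separated molecules, by 10.6 kcal/mol.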